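You asked what this step does, and the answer begins with the groups next to the metal, here in the drawing: `Fc1ccc([C:3](COc2ccccc2Br)=[O:1])c(F)c1.[RuH2:5]<-1<-2(<-[C-]#[O+])<-[NH:6](CC[P]1(C(C)C)C(C)C)CC[P]2(C(C)C)C(C)C>>Fc1ccc([C@@H:3](COc2ccccc2Br)[O-:1])c(F)c1.[RuH+:5]<-1<-2(<-[C-]#[O+])<-[NH:6](CC[P]2(C(C)C)C(C)C)CC[P]1(C(C)C)C(C)C`. The ligands of Ru5 at the start include carbon monoxide and an amine pincer with two diisopropylphosphino arms. Ru5 also holds hydride H5 and another hydride, and the pincer nitrogen N6 sits on Ru5 and carries H6. The partner is a ketone: O1 is bonded to C3, and C3 also carries a difluorophenyl ring and a bromophenoxymethyl group. OrbMol v2 (a neural network potential) produced both geometries and energies. Now follow the atoms that move. In the drawing C3-H5 forms while Ru5-H5 breaks. In kind, the step is a hydride transfer from ruthenium to a carbonyl carbon, which gives an ion pair. In the final form, C3 carries O1 and the former H5 along with its ring and its bromophenoxymethyl group, O1 bears the negative charge, and ruthenium bears the positive one.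

The drawing leaves some questions open, and we can take them in turn. Where do the partners sit before anything moves? At the start the two molecules form one complex. This is one step of the cycle, from a complex treated as formed. Does H5 part cleanly from the metal? It is not drawn, but at the end H5 is still held by Ru5 as well. What becomes of H6, the hydrogen on the pincer nitrogen? H6 stays on N6, and at the end it holds O1 in an ion pair, and its own move was not followed.

What shape do the three points take? No bond lengths are given for the start and the end, as too few were checked. Look at the moving hydrogen first: C3-H5 is 1.73 Å at the top of the barrier, and Ru5-H5 is 1.77 Å at the top of the barrier. Turn next to the contact between the amine and the ketone oxygen: N6-H6 reads 1.02 Å at the top of the barrier, and O1···H6 comes to 2.08 Å at the top of the barrier. The angle Ru5-H5-C3 is 146° at the top of the barrier, and at the top of the barrier the angle N6-H6-O1 comes to 146°. At the top of the barrier O1-C3 comes to 1.24 Å, and at the top of the barrier Ru5-N6 comes to 2.18 Å.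

How do the energies run? OrbMol v2 approximates ωB97M-V/def2-TZVPD; a small network taught at this level on similar steps corrected the electronic energies. The electronic energies include no zero-point energy, and a hydrogen moves in this step. The measure is gas-phase electronic energy, from the starting form. The step climbs a 5.9 kcal/mol barrier. Just one starting conformer and arrangement of the partners was followed. The profile also carries a return barrier of 9.8 kcal/mol. Counted from the start, the final form is 3.9 kcal/mol lower.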